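`O=c1o[cH:7][cH:8][cH:3][cH:6]1.C1CC1[CH:1]=[CH2:2]>>O=C1O[C@@H:7]2[CH:8]=[CH:3][C@H:6]1[C@@H:1](C1CC1)[CH2:2]2`

`O=c1o[cH:7][cH:8][cH:3][cH:6]1.Clc1cccc([CH:1]=[CH2:2])c1>>O=C1O[C@@H:7]2[CH:8]=[CH:3][C@H:6]1[C@@H:1](c1cccc(Cl)c1)[CH2:2]2`

Each of the two reactions drawn here, read from left to right, is a Diels-Alder reaction of a 2-pyrone with an alkene.

The single change between the two structures lies on the alkene: the cyclopropyl member carries a cyclopropyl group where the 3-chlorophenyl member carries a 3-chlorophenyl group. The partner common to both is the pyrone, a six-membered ring of five carbons and one oxygen, with a carbonyl group on a ring carbon next to that oxygen. In this ring, C7 is the carbon bonded to the ring oxygen and C6 the carbon bonded to the carbonyl carbon. The chain from C7 through C8 and C3 to C6 is the diene, with double bonds at C8-C7 and C6-C3. The alkene consists of C1 and the terminal methylene carbon C2.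

In both reactions two bonds form, C6-C1 and C7-C2, and no bond breaks. C1-C2 drops to a single bond, as do C6-C3 and C8-C7, while C3-C8 rises to a double bond.

The changed group stands directly on C1, an atom of the new bond C6-C1, and C2 carries hydrogen alone. In the cyclopropyl member, a three-membered carbon ring is attached to C1 through one of its carbons. In the 3-chlorophenyl member, a benzene ring is attached to C1, and the chlorine stands at the ring position meta to that attachment.

Each product is a bridged bicyclic lactone. C7 and C6 are its bridgeheads, linked by three two-atom bridges: the ring oxygen with the carbonyl carbon, C8 with C3, and C2 with C1.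

Two barriers that lie 1.0 kcal/mol or less apart count as too close to call; the geometries come from B3LYP-D3(BJ)/def2-SVP for both levels; a barrier means, for both members, the height above the separated molecules; every barrier below is an electronic energy in the gas phase.

The cyclopropyl member comes to a barrier of 16.4 kcal/mol at B3LYP-D3(BJ)/def2-SVP, the 3-chlorophenyl member to one of 13.2 kcal/mol, a gap of 3.2 kcal/mol with the 3-chlorophenyl member as the lower.

At B3LYP-D3(BJ)/def2-TZVP the barrier is 19.9 kcal/mol for the cyclopropyl member and 16.7 kcal/mol for the 3-chlorophenyl member; the 3-chlorophenyl member's is the lower by 3.2 kcal/mol.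

Between B3LYP-D3(BJ)/def2-SVP and B3LYP-D3(BJ)/def2-TZVP the two barriers move by +3.5 kcal/mol (the cyclopropyl member) and +3.5 kcal/mol (the 3-chlorophenyl member): taken as the 3-chlorophenyl member's barrier less the cyclopropyl member's, the gap is -3.2 kcal/mol before the change and after, no move to the tenth.

For the 178 pairs counted in this class, which 125 reactions make up, a barrier's move has a median size of 4.0 kcal/mol, a gap's move one of 0.4 kcal/mol, and eight of ten gaps move by no more than 0.9 kcal/mol; of the 128 pairs whose gap is called at B3LYP-D3(BJ)/def2-SVP, the order is kept at B3LYP-D3(BJ)/def2-TZVP by 116, turned round by 1 and too close to call for 11; this pair is among those counted.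

If a further pair of this class is in question, take the gap at B3LYP-D3(BJ)/def2-SVP as the estimate of the gap at B3LYP-D3(BJ)/def2-TZVP, usually to within 0.9 kcal/mol; against a gap's 0.4 kcal/mol, a barrier's own median move is 4.0 kcal/mol: twice as much or more; the 0.9 kcal/mol comes from the spread of the gaps' moves and holds nothing of the error of either level.

This pair's own move of the gap, 0.0 kcal/mol, lies within the 0.9 kcal/mol of eight in ten; the order of the two holds, with the 3-chlorophenyl member the lower at B3LYP-D3(BJ)/def2-SVP as at B3LYP-D3(BJ)/def2-TZVP.

How often such an estimate holds was counted on some computed cases of the class; for further cases it may hold less often.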